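`[CH2:1]=[N+:6]=[N-:3].N#Cc1cccc([C:7]#[CH:8])c1>>N#Cc1cccc([C:7]2=[CH:8][N:3]=[N:6][CH2:1]2)c1`

`[CH2:1]=[N+:6]=[N-:3].c1coc([C:7]#[CH:8])n1>>c1coc([C:7]2=[CH:8][N:3]=[N:6][CH2:1]2)n1`

The two reactions drawn here belong to one class: read from left to right, each is a 1,3-dipolar cycloaddition of a diazo compound to an alkyne.

Same in both reactions: the diazo compound is diazomethane, a chain of three atoms, with C1 the methylene carbon, N6 the central nitrogen carrying the formal plus charge and N3 the end nitrogen carrying the formal minus charge. Also the same: the other molecule is a terminal alkyne, C7 triple-bonded to C8, with a hydrogen on C8 and a ring substituent on C7. Two bonds form, C1-C7 and N3-C8. No bond is drawn as breaking. C1-N6 drops to a single bond, and C7-C8 goes from triple to double.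

The one thing changed is the group on C7, and C7 is an atom of the new C1-C7 bond, so the group sits directly on a reacting atom. In the 3-cyanophenyl member that group is a benzene ring joined to C7 through one ring carbon, with the cyano group meta to that join. In the oxazol-2-yl member it is an oxazole ring, five-membered, joined to C7 through the ring carbon between its oxygen and its nitrogen.

Each product is a five-membered ring running C1, C7, C8, N3, N6, with N3 and N6 double-bonded and the group still on C7, right beside the methylene carbon C1.

The numbers compared are electronic energies at B3LYP-D3(BJ)/def2-SVP; a barrier means, for both members, the height above the separated molecules; each structure is the one optimised in the gas phase, and the solvent model is laid on it by a single point; a gap is called only where it is larger than 1.0 kcal/mol.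

For the 3-cyanophenyl member the barrier in the gas phase is 14.0 kcal/mol, for the oxazol-2-yl member it is 8.0 kcal/mol: the oxazol-2-yl member has the lower one, by 6.0 kcal/mol.

In a conductor-like polarizable continuum model of toluene the calculation gives 14.6 kcal/mol for the 3-cyanophenyl member and 9.2 kcal/mol for the oxazol-2-yl member; the oxazol-2-yl member's is the lower by 5.4 kcal/mol.

Going from the gas phase to the conductor-like model of toluene, the barrier of the 3-cyanophenyl member moves by +0.6 kcal/mol, that of the oxazol-2-yl member by +1.2 kcal/mol; the oxazol-2-yl member's barrier less the 3-cyanophenyl member's makes a gap of -6.0 kcal/mol before the change and of -5.4 kcal/mol after, a move of 0.6 kcal/mol.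

Taking the counted pairs of the class together, 326 pairs of 312 reactions, the sizes of the moves have these medians: 0.9 kcal/mol for a barrier, 0.3 kcal/mol for a gap; for eight of ten gaps the move is 0.7 kcal/mol or less; of the 225 pairs whose gap is called in the gas phase, the order is kept in the conductor-like model of toluene by 211, turned round by none and too close to call for 14; the count holds this pair too.

Where a further pair of the class comes in, carry the gap over from the gas phase to the conductor-like model of toluene unchanged and allow 0.7 kcal/mol, which covers eight cases of ten; against a gap's 0.3 kcal/mol, a barrier's own median move is 0.9 kcal/mol: twice as much or more; what is counted is how the change of medium carries through a pair, not the error of the continuum model.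

This pair's own move of the gap, 0.6 kcal/mol, lies within the 0.7 kcal/mol of eight in ten; the pair's order holds: the oxazol-2-yl member has the lower barrier in the gas phase and in the conductor-like model of toluene.

How often such an estimate holds was counted on some computed cases of the class; for further cases it may hold less often.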